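`Fc1ccc([N:5]=[N+:9]=[N-:8])cc1.CO[C:6]#[C:1]C`

Every member starts from the same azide, `[N-:8]=[N+:9]=[N:5]c1ccc(F)cc1`. Its chain runs from N5 through N9 to the free end N8. N5 carries a phenyl ring, and a fluorine stands on that ring opposite the azide. The alkyne partner has two carbons in its triple bond, and the methyl group on C1 is common to all four members. On C6 sits the group that varies: methoxy in `CC#COC`, hydroxymethyl in `CC#CCO`, trifluoromethyl in `CC#CC(F)(F)F` and methylthio in `CC#CSC`.

Which bonds change? The methoxy member serves as the example: `Fc1ccc([N:5]=[N+:9]=[N-:8])cc1.CO[C:6]#[C:1]C>>CO[c:6]1[n:8][n:9][n:5](-c2ccc(F)cc2)[c:1]1C`. Two bonds form, N5-C1 and N8-C6, and the same two form in each of the other three members. N5 thus ends up on the carbon with the methyl group, and N8 on the carbon with the varied group. Each product holds a five-membered ring of three nitrogens and two carbons.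

How do the members differ as drawn? The group on C6 meets the reacting carbon through different atoms. In the methoxy and methylthio members a heteroatom sits directly on C6, oxygen in one and sulfur in the other. In the hydroxymethyl and trifluoromethyl members a carbon sits on C6, and the oxygen or the three fluorines stand on that carbon.

What order of barriers should these structures give? The forecaster reasoned that an aryl azide would act as a fairly electron-rich dipole and would gain most from a partner with a lowered empty orbital. It expected the trifluoromethyl group to lower that orbital strongly, which would give the lowest barrier. The methylthio member should come second because a softer donor would polarise the triple bond and stabilise charge developing at C6. The methoxy member should come third because a strong pi donor would push up the filled level of the alkyne and work against the azide. The forecaster judged that the hydroxymethyl member would have the highest barrier because a saturated group would neither polarise nor activate the triple bond.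

How high are the barriers in the calculation? Unless something else is named, an energy here is an electronic energy at ωB97M-V/def2-TZVP on geometries from B3LYP-D3(BJ)/def2-SVP in the gas phase, and a barrier is counted from the complex of the two partners. The blind forecast that the barriers would rise in the order the trifluoromethyl member, the methylthio member, the methoxy member and the hydroxymethyl member does not hold: in rising order of the barrier in electronic energy above the complex of the two partners at ωB97M-V/def2-TZVP//B3LYP-D3(BJ)/def2-SVP in the gas phase: the trifluoromethyl member, 23.8 kcal/mol; the hydroxymethyl member, 25.4 kcal/mol, and the methylthio member, 25.9 kcal/mol, about the same; the methoxy member, 28.3 kcal/mol. The four members span a range of 4.5 kcal/mol between the lowest and the highest value of the barrier in electronic energy above the complex of the two partners at ωB97M-V/def2-TZVP//B3LYP-D3(BJ)/def2-SVP in the gas phase in the series.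

Does the reaction energy go along with the barrier here? In rising order of the reaction energy in electronic energy between the minima at the two ends of the path at ωB97M-V/def2-TZVP//B3LYP-D3(BJ)/def2-SVP in the gas phase: the methoxy member, -74.4 kcal/mol; the trifluoromethyl member, -68.2 kcal/mol; the hydroxymethyl member, -65.6 kcal/mol; the methylthio member, -64.5 kcal/mol. Among the four members, in three of the five pairs that differ in both, the lower barrier in electronic energy above the complex of the two partners at ωB97M-V/def2-TZVP//B3LYP-D3(BJ)/def2-SVP in the gas phase goes with the higher reaction energy between the minima at the two ends of the path, in the other two with the lower: the two do not go one way together.

How far have the two new bonds come at the saddle point? The bond orders are of Wiberg's kind, in the IAO basis, at B3LYP-D3(BJ)/def2-SVP. The transition state is early in all four members. Start with the members that have a carbon on C6. N5-C1 has made 20% of its change in bond order at the transition state of the trifluoromethyl member, and N8-C6 has made 23% of its change in bond order. At the transition state of the trifluoromethyl member, N8-C6 and N5-C1 are about equally far along. N5-C1 has made 19% of its change in bond order at the transition state of the hydroxymethyl member, and N8-C6 has made 24% of its change in bond order. Then come the members with a heteroatom on C6. N5-C1 has made 21% of its change in bond order at the transition state of the methylthio member, and N8-C6 has made 23% of its change in bond order. At the transition state of the methylthio member, N8-C6 and N5-C1 are about equally far along. N5-C1 has made 19% of its change in bond order at the transition state of the methoxy member, and N8-C6 has made 22% of its change in bond order.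

What do the distances add? Take N8-C6 in the members with a heteroatom on C6: the optimised structures have N8-C6 at 2.15 Å and N8-C6 at 2.15 Å at the transition state of the methylthio member. With a carbon on C6, the calculation has N8-C6 at 2.12 Å at the transition state of the trifluoromethyl member and N8-C6 at 2.11 Å at the transition state of the hydroxymethyl member.

Does the N5-C1 distance at the transition state go along with the barrier? In rising order of the length of N5-C1 at the transition state: the methylthio member, 2.24 Å, and the trifluoromethyl member, 2.26 Å, about the same; the hydroxymethyl member, 2.30 Å, and the methoxy member, 2.31 Å, about the same. Among the four members, in every pair that differs in both, the lower barrier in electronic energy above the complex of the two partners at ωB97M-V/def2-TZVP//B3LYP-D3(BJ)/def2-SVP in the gas phase goes with the shorter N5-C1 distance at the transition state; in two further pairs the barrier differs though that distance does not.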